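Which groups sit on or next to the reacting atoms in `C[C:11]1=[CH:9][CH2:7][CH2:5][CH:8]=[C:6]1c1ccco1.[CH2:10]=[CH2:3]>>C[c:11]1[cH:9][cH:7][cH:5][cH:8][c:6]1-c1ccco1.[CH3:10][CH3:3]`?

As drawn, from left to right, this step is a transfer of two hydrogens from a dihydroarene to an alkene, drawn as one step.

C7 and C5 are neighbouring ring carbons, each a methylene, and H7 and H5 are one hydrogen from each. C7 is also bonded to C9, and C5 to C8. C9 and C8 are ring carbons with one hydrogen each, and each has a double bond: C9 to C11, C8 to C6. C11 bears the methyl group, and C6 bears a furan ring through the furan carbon next to oxygen. In the other molecule, C10 and C3 are the two methylene ends of ethene, joined by a double bond.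

What stands on the product side? One molecule is ethane. The other is a benzene ring with the methyl group on C11 and the furan ring on the adjacent C6.

Which bonds are gone and which are new? H7-C7 and C5-H5 are gone; H7-C10 and H5-C3 are new. C10-C3 drops to a single bond. C7-C5, C7-C9 and C5-C8 gain double-bond character in the benzene ring.

Reaction energies are differences between the separate, relaxed molecules of the two sides; both levels are run on one set of geometries, from B3LYP-D3(BJ)/def2-SVP; the energies are electronic, in the gas phase. This step's reaction energy is -41.2 kcal/mol at M06-2X/def2-TZVP and -39.7 kcal/mol at ωB97M-V/def2-TZVP; that is a shift of +1.5 kcal/mol. Among the 50 steps counted for this class, the same change of level shifts the reaction energy by +0.6 kcal/mol in the median, by +0.4 kcal/mol to +0.9 kcal/mol in eight of ten; among those counted, this step lies over that span. For a further step of this class, the estimate of the reaction energy at ωB97M-V/def2-TZVP is the value at M06-2X/def2-TZVP plus 0.6 kcal/mol; 0.3 kcal/mol is the margin, that span's farthest reach from its median; what the margin covers is the shift's spread among the counted steps, not the error of either level. For this step the rule yields -41.2 kcal/mol plus 0.6 kcal/mol, that is -40.6 kcal/mol; at ωB97M-V/def2-TZVP the calculation gives -39.7 kcal/mol; the two values lie 0.9 kcal/mol apart, outside the margin; taken over unchanged, the value at M06-2X/def2-TZVP would lie 1.5 kcal/mol from the one at ωB97M-V/def2-TZVP.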